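Look at the step: `[Rh+2:4]<-1<-2<-3<-4([O:7]C(=[O:1])C(C)(C)C)(<-[n:5]5c([NH:3]c6sc7ccccc7n6)nc(C(O)=O)cc5-c5[cH:6]cccc5)<-[cH]5[cH]1[cH]2[cH]3[cH-]54>>[Rh+2:4]<-1<-2<-3<-4<-5(<-[cH]6[cH]5[cH]2[cH]4[cH-]63)(<-[O:7]=C([OH:1])C(C)(C)C)[c:6]2ccccc2-c2[n:5]1c([NH:3]c1nc3ccccc3s1)nc(C(=O)O)c2`

Start at the far end, at the benzothiazole. Its ring carbon between sulfur and nitrogen leads to the amine nitrogen that carries H3, and that nitrogen leads on to a pyrimidine ring. This ring bears a carboxylic acid on one side and a phenyl ring on the other, and its N5 lends electrons to Rh4. On the phenyl ring, the ortho carbon C6 carries H6, and you keep your eye on that pair.

Where do the figures on this walk come from? OrbMol v2 (a neural network potential) produced the geometries and energies. What else sits on the metal? In the starting complex Rh4 carries cyclopentadienyl and pivalate. The pivalate reaches Rh4 through O7, while its other oxygen, O1, has no bond to the metal. Which atoms move? In the drawing Rh4-C6 and H6-O1 form while C6-H6 breaks. What kind of step is this, then? The step is a metalation of an aromatic carbon by rhodium, with the proton passed to a bound carboxylate. Where does C6 stand before anything happens? At the start C6 touches Rh4, though the drawing shows no bond. Where does this walk begin? This is a single step of the cycle, from a complex taken as formed.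

Now follow the shape. How far does the metal reach for the carbon? At the top of the barrier Rh4-C6 measures 2.20 Å; it is 2.50 Å in the starting form and 2.03 Å in the final form. What happens to the bond under attack? In the starting form C6-H6 is 1.09 Å, at the top of the barrier 1.29 Å. And the new bond to the oxygen? H6-O1 is 1.39 Å at the top of the barrier and 0.98 Å in the final form. What path does the hydrogen take? The angle C6-H6-O1 is 165° at the top of the barrier. Does the pivalate let go of the metal? At the top of the barrier Rh4-O7 stands at 2.06 Å; it is 2.02 Å in the starting form and 2.13 Å in the final form. How does the new metal ring sit? The angle N5-Rh4-C6 is 77° at the top of the barrier and 78° in the final form. And where does the amine hydrogen go? H3···O7 passes from 2.1 Å in the starting form to 2.1 Å at the top of the barrier and to 2.5 Å in the final form.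

What stands behind the energies? OrbMol v2 aims to copy ωB97M-V/def2-TZVPD, and a small network trained at this level on similar steps corrected its electronic energies. What charge do you carry through the step? The whole is a cation with one charge, computed without a counterion. The scale is gas-phase electronic energy, from the starting minimum. You climb a 3.9 kcal/mol barrier. One starting conformer underlies the barrier. Where does that climb begin? The barrier starts from the form with one free carboxylate arm, not from the chelate. And where does the step end? The second minimum sits 16.1 kcal/mol below the first. That leaves 20.0 kcal/mol for the reverse step. What remains to keep in mind? Zero-point energy is left out of the electronic energies, and a hydrogen moves in this step.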